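I keep looking at this reaction, `C[Si](C)(C)[N:2]=[N+:6]=[N-:5].CC(=O)[C:9]#[CH:4]>>CC(=O)[c:9]1[n:2]([Si](C)(C)C)[n:6][n:5][cH:4]1`: how far along its path does the saddle point lie, and does this step go with the others of its class?

Let us take it from the structures, starting with the bonds. Two bonds have to be made: N2-C9 and N5-C4. No bond has to be broken outright. Three other bonds, N2-N6, N6-N5 and C9-C4, stay in place and are drawn differently on the two sides, becoming aromatic.

The step drawn here, read from left to right, is a 1,3-dipolar cycloaddition of an azide to an alkyne.

Now take each molecule in turn. The azide is `C[Si](C)(C)[N:2]=[N+:6]=[N-:5]`. Its chain of three nitrogens runs N2, N6, N5. N2 is bonded to the silicon of a trimethylsilyl group, N6 carries the formal positive charge and N5 the formal negative charge. N2 and N5 are the two ends of the chain, and those are the atoms that take up new bonds.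

The alkyne is `CC(=O)[C:9]#[CH:4]`, a small ketone. Its triple bond joins C9 and C4. C4 is the terminal carbon and carries one hydrogen. C9 carries the acetyl group: the carbonyl carbon is bonded directly to C9, and it bears the oxygen and a methyl group.

Now pair the atoms as the labels do. N2 meets C9, and N5 meets C4. The nitrogen with the silicon on it therefore meets the carbon with the acetyl group, and the bare end of the azide meets the carbon with the hydrogen.

The product is `CC(=O)[c:9]1[n:2]([Si](C)(C)C)[n:6][n:5][cH:4]1`. It is a triazole, a five-membered ring of three nitrogens and two carbons. Three ring atoms come from the azide and two from the alkyne. Read round it from the carbon with the acetyl group: C9 is bonded to N2, N2 to N6, N6 to N5, N5 to C4, and C4 back to C9. The triple bond C9-C4 of the alkyne and the double bond N6-N5 of the azide are both ring bonds in the product.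

The groups stay where they were. The trimethylsilyl group remains on N2, the acetyl group remains on C9, and C4 keeps its hydrogen. N6 and N5 carry no substituent. The two substituted ring atoms, N2 and C9, are bonded to each other. The acetyl group and the three methyl groups on silicon stand outside the ring, and no atom leaves.

How far a bond has come means the share that it has made of its change in Wiberg bond order between the path's two ends; energies are electronic, at B3LYP-D3(BJ)/def2-SVP, in the gas phase, counted from the complex of the two partners. The barrier comes to 20.7 kcal/mol, the reaction energy to -64.6 kcal/mol. The saddle point in numbers: N2-C9 2.22 Å (bond order 0.28) and N5-C4 2.01 Å (bond order 0.40). At the saddle point the two forming bonds have come 25% of their way on the mean; its class, 145 steps computed alike, has a median of 22%, with eight of ten from 21% to 24%: this step lies at the upper edge of that span, within a point of its end. Up to a reaction energy of -66.6 kcal/mol, their median, these steps make up the more downhill half, with saddle points at a median of 21%; the other half at 22%: within a point of each other: in this class the two halves do not part; this step is of the less downhill half. Three classes computed alike, in the order of their median reaction energies, each with that median and with the median of how far the bonds have come at its saddle points: this step's own class, 145 steps: -66.6 kcal/mol, 22%; 97 steps of the kind a transfer of two hydrogens from an amine borane to a carbonyl group: -15.3 kcal/mol, 38%; 632 steps of the kind an electrocyclic ring opening of a cyclobutenone to a vinylketene: -1.5 kcal/mol, 59%. A next step of this step's class has 2 points to allow for around the class's median: eight of ten or more of its steps keep within that.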